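The bonds to be made are read from the reaction as drawn, `C[C:5](=[O:6])[CH:10]=[C:9]=[O:8].Clc1cccc([C:2]#[CH:4])c1>>C[c:5]1[o:6][cH:4][c:2](-c2cccc(Cl)c2)[c:9](=[O:8])[cH:10]1`: O6-C4 and C9-C2 are new on the product side, and no pair of atoms bonded on the left is parted on the right. As drawn, from left to right, this step is a [4+2] cycloaddition of an alpha-oxoketene with an alkyne to a 4H-pyran-4-one. The left side holds two molecules. `C[C:5](=[O:6])[CH:10]=[C:9]=[O:8]` is the alpha-oxoketene, an open chain in which C5 carries a methyl group and the carbonyl oxygen O6, C10 carries one hydrogen and lies between C5 and C9, and C9 is the ketene carbon, doubly bonded to both C10 and O8. `[CH:4]#[C:2]c1cccc(Cl)c1` is a terminal alkyne: C4 carries one hydrogen, and C2 carries a benzene ring with a chlorine atom meta to the alkyne. The right side holds one molecule, `C[c:5]1[cH:10][c:9](=[O:8])[c:2](-c2cccc(Cl)c2)[cH:4][o:6]1`, with a six-membered ring. Read round that ring, the atoms run O6, C4, C2, C9, C10, C5 and back to O6. O6-C5 drops to a single bond. C10-C9 drops to a single bond, and C5-C10 rises to a double bond. C4-C2, a triple bond on the left, is a double bond on the right. In the product the methyl group on C5 and the hydrogen on C4 flank the ring oxygen O6, and the chlorophenyl group on C2 stands next to the carbonyl carbon C9, whose oxygen is O8. Reaction energies are differences between the separate, relaxed molecules of the two sides; the two levels differ in how the energy is computed, not in the structures: the geometries are those of B3LYP-D3(BJ)/def2-SVP; all energies are electronic energies in the gas phase. At B3LYP-D3(BJ)/def2-SVP this step's reaction energy is -62.4 kcal/mol; at B3LYP-D3(BJ)/def2-TZVP it is -53.7 kcal/mol: the reaction energy shifts by +8.7 kcal/mol. In this class, with 277 steps counted, the median shift is +7.7 kcal/mol and eight of ten fall between +7.0 kcal/mol and +8.8 kcal/mol; this step is among those counted and lies inside that span. For a further step in this class, the reaction energy at B3LYP-D3(BJ)/def2-TZVP is estimated as the one at B3LYP-D3(BJ)/def2-SVP plus 7.7 kcal/mol; 1.1 kcal/mol is the margin, that span's farthest reach from its median; that margin is on the change of level alone. For this step the rule yields -62.4 kcal/mol plus 7.7 kcal/mol, that is -54.7 kcal/mol; the calculation at B3LYP-D3(BJ)/def2-TZVP has -53.7 kcal/mol, a gap of 1.0 kcal/mol, inside the margin.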